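Two bonds have to be made in `Fc1ccc([C:4]#[N+:2][CH2-:6])cc1.C[C:1]#[C:9]c1ccoc1>>C[C:1]1=[C:9](c2ccoc2)[C:4](c2ccc(F)cc2)=[N:2][CH2:6]1`, C4-C9 and C6-C1, and none is drawn as breaking. The step drawn here, read from left to right, is a 1,3-dipolar cycloaddition of a nitrile ylide to an alkyne. The discussion here concerns this one step, and it starts from what the drawing alone can tell. On the left, C4 bears the ring with the fluorine and is bonded to N2, which carries the formal positive charge. N2 is bonded in turn to C6, the methylene end, which carries the formal negative charge. In the other partner, C1 bears the methyl group and C9 bears the furan ring. C9-C1 is the triple bond of the alkyne, and it is a double bond as the product is drawn; C4-N2 of the nitrile ylide likewise goes from a triple to a double bond. The product holds a five-membered ring with one nitrogen atom in it. Every atom of the two partners is found again on the right, with no fragment lost. The methyl group, the furan ring and the ring with the fluorine stay on the atoms that bear them on the left, and the methylene end C6 keeps its two hydrogens.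

Three matters are open: where the transition state lies, how far the two new bonds have come there, and how high it stands. For the numbers, the level is B3LYP-D3(BJ)/def2-SVP in the gas phase and the energies are given in electronic energy, unless something else is named; a barrier is counted from the complex of the two partners. In the same way, by bond order is meant the Wiberg bond order in the IAO basis, by charge the IAO charge.

The atoms to watch on the climb are C4 with C9 and C6 with C1. At 26% of the stretch of the path in which the bonds change the electronic energy at B3LYP-D3(BJ)/def2-SVP in the gas phase is 16.0 kcal/mol above the complex of the two partners, with C4-C9 at 2.51 Å (bond order 0.17), C6-C1 at 2.43 Å (0.21). Where does the transition state lie? The transition state lies at 27% of the stretch of the path in which the bonds change. How far have the two forming bonds come there? The two forming bonds have made 20% of their change in bond order at the transition state, on average: by that measure (under 40% early, over 60% late) it is early; where it lies on the way, in per cent of the stretch, is another measure. How high does that point stand? The calculation gives a 16.0 kcal/mol barrier in electronic energy above the complex of the two partners at B3LYP-D3(BJ)/def2-SVP in the gas phase. Beside it stands a 16.9 kcal/mol barrier in electronic energy above the complex of the two partners at ωB97M-V/def2-TZVP//B3LYP-D3(BJ)/def2-SVP in the gas phase. The path runs in one stage.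

The same pairs of atoms, C4 with C9 and C6 with C1, are the ones to look at again on the far side of the transition state. At 49% of the stretch of the path in which the bonds change the electronic energy at B3LYP-D3(BJ)/def2-SVP in the gas phase is 6.3 kcal/mol above the complex of the two partners, with C4-C9 at 2.29 Å (bond order 0.45), C6-C1 at 2.05 Å (0.59). The point at 49% of that stretch is not the path's end: its energy stands 86.7 kcal/mol above the minimum at the product end of the path. For the step as a whole, the calculation finds a reaction energy in electronic energy between the minima at the two ends of the path at B3LYP-D3(BJ)/def2-SVP in the gas phase that comes to -80.4 kcal/mol.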